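`[H]/N=[C:1]1/C[CH:5]=[C:6](N)[NH:8]1`

Two nitrogen groups flank the ring nitrogen N8 in the reaction as drawn, `[H]/N=[C:1]1/C[CH:5]=[C:6](N)[NH:8]1>>[H]/N=[C:1]1/C[C@@H:5]1/[C:6](N)=[N:8]/[H]`: an imine group on C1 and an amino group on C6. The steps classed with this one are steps that start from one molecule, taken from two public data sets and computed anew; they share one pattern of bonds with it: a carbon-carbon bond forms, a carbon-nitrogen bond breaks, a carbon-nitrogen single bond becomes a double bond and a carbon-carbon double bond becomes a single bond. For the class it counts which bonds change and which of them share an atom, nothing else in the molecule; no member has more than 10 non-hydrogen atoms. The starting molecule is a five-membered ring of C1, a methylene carbon, C5, C6 and N8. N8 carries one hydrogen and links C1 to C6. C1 carries the imine group outside the ring, whose nitrogen bears a hydrogen, and is bonded to the methylene carbon. C5 carries one hydrogen and is joined to C6 by the ring's only carbon-carbon double bond. The methylene carbon lies between C1 and C5, so these two atoms stand one carbon apart across the ring. In the step C1-C5 forms and N8-C1 breaks. N8-C6 rises to a double bond and C6-C5 drops to a single bond. At the saddle point C1, C5, C6 and N8 form a ring of four atoms. The product holds a carbon ring of three atoms: C1, C5 and the methylene carbon. C1 now has no bond to nitrogen apart from its imine group, and C5 bears C6 as an open side chain, in which C6 holds the amino group and a double bond to N8. The two barriers are taken from the minimum at the reactant end of the path; one level serves throughout, B3LYP-D3(BJ)/def2-SVP, for geometries and harmonic frequencies too; free energies are for an ideal gas at 1 atm, 298.15 K; in this class one molecule passes through the saddle point. A free energy of activation holds more than the electronic barrier: the changes in zero-point energy and thermal enthalpy, and the entropy change times minus the temperature. In free energy the barrier of this step reads 62.9 kcal/mol, in electronic energy 67.2 kcal/mol: they differ by the correction, -4.3 kcal/mol. A lone molecule gives up neither its translation nor much of its rotation on the way up, so the entropy term stays small: -1.2 kcal/mol. 194 steps of the class are counted: their median correction is -1.7 kcal/mol, and four of five run from -3.4 kcal/mol to -0.6 kcal/mol; this step's correction lies under that range. For a further step of the class: its electronic barrier less 1.7 kcal/mol, margin 1.7 kcal/mol: enough in at least four of five counted steps. Tried on this step: 67.2 kcal/mol with 1.7 kcal/mol taken off comes to 65.5 kcal/mol; the calculation gives 62.9 kcal/mol: 2.6 kcal/mol off, outside the margin.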